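The step to read is `C[C:9]1([CH3:6])N[CH:8]=[C:1](O)[NH:2]1>>C[C-:9]1N[C@@H:8]([CH3:6])[C:1](O)=[NH+:2]1`. The steps of one class all share one pattern of changing bonds between the same elements; in this step a carbon-carbon bond forms, a carbon-carbon bond breaks, a carbon-nitrogen single bond becomes a double bond and a carbon-carbon double bond becomes a single bond; the members are steps that start from one molecule, taken from a public data set and computed anew. Of a structure only the changing bonds, and which of them have an atom in common, decide on membership; 9 non-hydrogen atoms is the largest member's size.

The bond C6-C8 has to be made and the bond C9-C6 has to be broken. Five labelled atoms take part: C1, N2, C6, C8 and C9. The reactant is a neutral five-membered ring holding two nitrogens, each bearing a hydrogen; N2 links C1 to C9, and the unlabelled ring nitrogen links C9 to C8. C9 stands between the two nitrogens and bears two methyl groups, one of which has C6 as its carbon. C8 bears one hydrogen and is joined to C1 by a double bond, and C1 bears a hydroxyl group. The methyl carbon C6 is the atom that changes its partner: C9-C6 breaks, and C6-C8 forms as a new bond. C1-C8 drops to a single bond. In the product, C8 is a stereocentre as drawn, bearing C6 and one hydrogen. C9 bears a single methyl group and a formal negative charge. N2 bears a hydrogen, a formal positive charge and a double bond to C1. The two formal charges leave the product neutral overall.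

Both barriers count from the minimum at the reactant end of the path, at B3LYP-D3(BJ)/def2-SVP in the gas phase, with geometries and harmonic frequencies of that level; in this class one molecule passes through the saddle point. Vibrations keep half a quantum each even at absolute zero: the zero-point energy; its change on the way to the saddle point goes into the barrier. This step's barrier is 80.1 kcal/mol in electronic energy and 76.5 kcal/mol with zero-point energy: a correction of -3.6 kcal/mol. 36 of this class's steps give a median correction of -2.8 kcal/mol; their middle four fifths span -3.6 kcal/mol to -1.4 kcal/mol; the step told here lies at the lower end of that range. A margin of 1.4 kcal/mol around the electronic barrier less 2.8 kcal/mol took in at least four in five of these steps: keep it for a further step. For this step the median correction gives 77.3 kcal/mol, the computed barrier 76.5 kcal/mol: a gap of 0.8 kcal/mol, inside the margin.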